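Let us put the reactant on the board as it stands at its own end of the path, every bond still as drawn: `C/[CH:6]=[CH:7]/[O:3][CH2:9][CH:1]=[CH2:8]`. Reading along the chain, a methyl group sits on C6, C6 is doubly bonded to C7, C7 carries O3, O3 is singly bonded to the methylene carbon C9, C9 is attached to C1, and C1 is doubly bonded to the terminal methylene C8. The product we write next to it is `C[C@H:6]([CH2:8][CH:1]=[CH2:9])[CH:7]=[O:3]`. There C6 holds the methyl group, C8 and the aldehyde carbon C7, and C9 has become the terminal methylene.

Now we go through the bonds. C6-C8 forms. O3-C9 breaks. C7-O3 rises to a double bond, and C9-C1 rises to a double bond as well. C6-C7 drops to a single bond, and C1-C8 drops to a single bond. That is six bonds, and the reacting atoms C6, C7, O3, C9, C1 and C8 make a ring of six atoms at the transition state; the calculation finds this ring in the boat shape.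

What do we want to learn on the way? Where does the transition state lie along the stretch in which the bonds change? Do O3-C9 and C6-C8 change together, or one after the other? And how high is the top?

We need two conventions on the board. For the energies: unless something else is named, an energy here is an electronic energy at B3LYP-D3(BJ)/def2-SVP in the gas phase, and a barrier is counted from the minimum at the reactant end of the path. For the electronic bookkeeping: the charges are IAO charges and the bond orders are of Wiberg's kind, in the IAO basis.

We start walking at the reactant side and look at the two ends of the chain, C6 and C8, and at the ether link from O3 to C9. The calculation gives us a point there: 3% into the stretch of the path in which the bonds change, the electronic energy at B3LYP-D3(BJ)/def2-SVP in the gas phase stands at 17.1 kcal/mol above the minimum at the reactant end of the path; C6-C8 is 2.73 Å long (bond order 0.03), O3-C9 is 1.52 Å long (0.85).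

Next we keep our eyes on the same two distances and ask where the energy reaches its top. On that, the transition state lies at 39% of the stretch of the path in which the bonds change. The same pair of contacts at that place is what we write down beside it: 39% into the stretch of the path in which the bonds change, the electronic energy at B3LYP-D3(BJ)/def2-SVP in the gas phase stands at 30.3 kcal/mol above the minimum at the reactant end of the path; C6-C8 is 2.44 Å long (bond order 0.28), O3-C9 is 1.99 Å long (0.38).

Which of the two has come further at this place? The calculation says that at the transition state, C6-C8 is less advanced than O3-C9.

Then the height. For the climb along this path the calculation gives a 30.3 kcal/mol barrier in electronic energy above the minimum at the reactant end of the path at B3LYP-D3(BJ)/def2-SVP in the gas phase. Beside it we note, on the same geometries, a 36.5 kcal/mol barrier in electronic energy above the minimum at the reactant end of the path at ωB97M-V/def2-TZVP//B3LYP-D3(BJ)/def2-SVP in the gas phase.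

That leaves the question of sequence over the whole walk to the product end. How many stages are there? According to the calculation, along the path the bonds change in one stage. Within that course, along the path O3-C9 changes before C6-C8.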